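The bonds to be made in `O=[C:9]=[CH:2]F.C[C:7]1=[CH:8]C1>>C[C@:7]12C[C@H:8]1[C:9](=O)[C@@H:2]2F` are C2-C7 and C9-C8, and each joins a carbon of one molecule to a carbon of the other. As drawn, from left to right, this step is a [2+2] cycloaddition of a ketene with an alkene to a cyclobutanone. The left side holds two molecules. In fluoroketene, `O=[C:9]=[CH:2]F`, the central carbon C9 is double-bonded to C2, and C2 carries the fluorine and one hydrogen. Methylcyclopropene, `C[C:7]1=[CH:8]C1`, is a three-membered ring with its double bond between C7 and C8; C7 carries the methyl group and C8 carries one hydrogen. The right side holds one molecule, the bicyclic ketone `C[C@:7]12C[C@H:8]1[C:9](=O)[C@@H:2]2F`. C2-C9 drops to a single bond, and C8-C7 drops to a single bond. The two new bonds close a four-membered ring of C2, C9, C8 and C7, and this ring shares C8-C7 with the three-membered ring. The product as drawn has defined stereocentres at C2, C7 and C8.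

Each reaction energy is the difference between the separate, relaxed molecules of the two sides: what the product side has, less what the reactant side has; in this class two molecules become one; everything here is at B3LYP-D3(BJ)/def2-SVP in the gas phase, the geometries and harmonic frequencies too; each species counts as an ideal gas at 1 atm, 298.15 K. This step's reaction energy is -65.4 kcal/mol in electronic energy and -47.1 kcal/mol in free energy: a correction of +18.3 kcal/mol. By itself the entropy term is +14.7 kcal/mol: of two molecules' translation and rotation only one molecule's is left in the product; the remaining +3.6 kcal/mol of the correction comes from zero-point energy and thermal enthalpy. Leaving the class aside and counting all 22,021 computed steps in which two molecules become one, none larger than 28 non-hydrogen atoms, the correction has a median of +18.1 kcal/mol, and four in five lie between +16.1 kcal/mol and +19.7 kcal/mol; where no class is known, add 18.1 kcal/mol to the electronic reaction energy and keep a margin of 2.0 kcal/mol. The margin is too narrow for some kinds of joining, though, whose correction is only about 15 kcal/mol. Among 85 counted steps of this class the median correction is +17.1 kcal/mol; +16.0 kcal/mol to +18.3 kcal/mol holds four in five; this step's own correction lies at the upper end of that range. The class's rule gives a further step's reaction energy in free energy as its electronic reaction energy plus 17.1 kcal/mol, give or take 1.2 kcal/mol (how far that range reaches from its median); neither margin says how accurate a reaction energy is at this level: each measures the spread of the correction. On this step, by the count of molecules alone, -65.4 kcal/mol plus 18.1 kcal/mol gives -47.3 kcal/mol, 0.2 kcal/mol from the computed -47.1 kcal/mol: inside the count's margin of 2.0 kcal/mol. With the class known, -65.4 kcal/mol plus 17.1 kcal/mol comes to -48.3 kcal/mol, which leaves 1.2 kcal/mol to the computed -47.1 kcal/mol, inside the class's margin of 1.2 kcal/mol; here the coarser rule comes nearer.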